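Can you walk me through this step, atom by atom, before we come to its numbers?

Gladly; start with what sits on the reacting atoms in the drawing: `COc1ccc([C:5]#[CH:3])cc1.C1CO[BH:8]O1>>COc1ccc(/[CH:5]=[CH:3]/[B:8]2OCCO2)cc1`. As drawn, from left to right, this step is a hydroboration of an alkyne by a free monomeric borane, boron and hydrogen adding to one side over four centres.

On the left stands a terminal alkyne. C3 is its end carbon and carries one hydrogen. C5 is its inner carbon and carries a benzene ring directly, and that ring has a methoxy group para to C5. A triple bond joins C3 and C5.

The partner is a cyclic borane. Its ring has five members: one boron, two oxygens and two methylene carbons, with the methylene carbons bonded to each other and each oxygen bonded to the boron. Two ring oxygens therefore flank B8, and the one atom on B8 outside the ring is H8.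

On the right stands one molecule, an alkenyl boronic ester. Two bonds form: C3-B8 is new, and C5-H8 is new. One bond breaks: B8-H8 is gone, as H8 passes from B8 to C5. The drawing now has a double bond between C3 and C5. C3 bears the boron ring and its own hydrogen, while C5 bears the benzene ring and the former H8. B8 is bonded to C3 and the two ring oxygens. The boron ring and the benzene ring are drawn trans across the double bond.

All energies are electronic energies in the gas phase; each reaction energy is taken between the separate, relaxed molecules of the two sides; the geometries come from B3LYP-D3(BJ)/def2-SVP and stay the same at both levels. This step's reaction energy is -54.1 kcal/mol at B3LYP-D3(BJ)/def2-SVP and -49.4 kcal/mol at B3LYP-D3(BJ)/def2-TZVP, a shift of +4.7 kcal/mol. In this class, with 155 steps counted, shifts run from +4.1 kcal/mol to +5.4 kcal/mol in eight cases of ten, with a median of +4.6 kcal/mol; this step is among those counted and lies inside that span. For a further step of this class, the reaction energy at B3LYP-D3(BJ)/def2-TZVP is estimated as the one at B3LYP-D3(BJ)/def2-SVP plus 4.6 kcal/mol, usually to within 0.8 kcal/mol, as far as that span reaches from the median; such a margin covers the move from one level to the other and says nothing of the error left at the second. Applied to this step, the rule turns -54.1 kcal/mol into -49.5 kcal/mol (plus 4.6 kcal/mol); the value computed at B3LYP-D3(BJ)/def2-TZVP is -49.4 kcal/mol, 0.1 kcal/mol away, inside the margin; if the 4.6 kcal/mol is left out, the gap comes to 4.7 kcal/mol.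

How often such an estimate holds was counted on some computed cases of the class; for further cases it may hold less often.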